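`COC[C@@H:8]1[CH:7]=[CH:9][CH2:3][O:5][S@:2]1=O>>COC/[CH:8]=[CH:7]/[CH:9]=[CH2:3].O=[S:2]=[O:5]`

`C[Si](C)(C)C[C@@H:8]1[CH:7]=[CH:9][CH2:3][O:5][S@:2]1=O>>C[Si](C)(C)C/[CH:8]=[CH:7]/[CH:9]=[CH2:3].O=[S:2]=[O:5]`

As drawn, from left to right, either reaction is a retro-hetero-Diels-Alder loss of sulfur dioxide from a sultine to a diene.

The single change between the two structures is the group on C8: the methoxymethyl member carries a methoxymethyl group there, and the (trimethylsilyl)methyl member carries a (trimethylsilyl)methyl group. The rest of the two starting molecules is the same. Each is a six-membered ring of C8, C7, C9, C3, O5 and S2, with a carbon-carbon double bond between C7 and C9, a methylene at C3, and a sulfur S2 that is bonded to C8 and O5 in the ring and also carries an oxygen outside it. The account of the bonds is the same for both members. C8-S2 breaks and C3-O5 breaks, in the same step, and the ring falls into two fragments. No new bond joins atoms that were apart in the reactant. C7-C9 drops to a single bond, while C8-C7, C9-C3 and O5-S2 each rise to a double bond. The changed group stands directly on C8, an atom that loses its bond to sulfur. The products are a diene running from C8 through C7 and C9 to a methylene end at C3, with the group still on C8, and sulfur dioxide, which holds S2 and O5.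

Either member's barrier starts from the reactant at its lowest located minimum; a gap is called only where it is larger than 1.0 kcal/mol; no structure is optimised anew in the solvent model: the geometries are the gas-phase ones; the numbers compared are electronic energies at B3LYP-D3(BJ)/def2-SVP. In the gas phase one finds a barrier of 20.7 kcal/mol for the methoxymethyl member and of 19.2 kcal/mol for the (trimethylsilyl)methyl member: the (trimethylsilyl)methyl member has the lower one, by 1.5 kcal/mol. The methoxymethyl member comes to a barrier of 20.6 kcal/mol in a conductor-like polarizable continuum model of toluene, the (trimethylsilyl)methyl member to one of 19.1 kcal/mol: the two lie 1.5 kcal/mol apart, and the (trimethylsilyl)methyl member has the lower barrier. The methoxymethyl member's barrier moves by -0.1 kcal/mol from the gas phase to the conductor-like model of toluene, the (trimethylsilyl)methyl member's by -0.1 kcal/mol; the gap, the (trimethylsilyl)methyl member's barrier less the methoxymethyl member's, stays at -1.5 kcal/mol: no move, to the tenth. Taking the counted pairs of the class together, 240 pairs of 221 reactions, a gap moves by 0.2 kcal/mol in the median where a barrier moves by 0.3 kcal/mol (sizes alone), and by 0.4 kcal/mol or less in eight pairs of ten; 117 of the pairs have a gap that is called in the gas phase: in the conductor-like model of toluene the order is kept in 112 of these, turned round in none and too close to call in 5; the count holds this pair too. Where a further pair of the class comes in, take the gap in the gas phase as the estimate of the gap in the conductor-like model of toluene, usually to within 0.4 kcal/mol; a single barrier moves further, though by less than twice as much: 0.3 kcal/mol in the median against 0.2 kcal/mol; the 0.4 kcal/mol comes from the spread of the gaps' moves and holds nothing of the error of the continuum model. For this pair the gap's move is 0.0 kcal/mol: within the 0.4 kcal/mol of eight in ten; the (trimethylsilyl)methyl member has the lower barrier in the gas phase and in the conductor-like model of toluene alike: the order holds.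

How often such an estimate holds was counted on some computed cases of the class; for further cases it may hold less often.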